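Let us begin with what you can read off the drawing: `CC(C)(C)[S@:9]([CH2:3][CH:6]=[CH2:5])=[O:4]>>CC(C)(C)[S:9][O:4][CH2:5][CH:6]=[CH2:3]`. What sits on the sulfur, S9, in the reactant? Three groups: a tert-butyl group, the oxygen O4 on a double bond, and an allyl chain joined through its methylene carbon C3. Next to C3 stands C6, which carries one hydrogen, and C6 is doubly bonded to the terminal methylene carbon C5. The sulfur is drawn with a defined configuration, and O4 bears nothing besides S9. The step drawn here, read from left to right, is a [2,3]-sigmatropic rearrangement of an allylic sulfoxide or selenoxide (the Mislow-Evans type).

Which atoms take part in the change? Five of them: S9, O4, C5, C6 and C3, and at the saddle point these reacting atoms form a ring of five atoms. The tert-butyl group stands outside that ring, and so does the hydrogen on C6. What happens to the bonds at the sulfur? C3-S9 breaks, and S9-O4 drops to a single bond. In the product, `[CH2:3]=[CH:6][CH2:5][O:4][S:9]C(C)(C)C`, S9 carries two groups, the tert-butyl group and O4, and it is drawn without a configuration. And the oxygen? C5-O4 forms, the one new bond of the step, and O4 now links S9 to C5. What about the chain? C5-C6 drops to a single bond and C6-C3 rises to a double bond. C5 is now the methylene carbon on oxygen, and C3 is the new terminal methylene carbon of the alkene.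

Counted from the reactant at its lowest located minimum: electronic energies, gas phase, geometries from B3LYP-D3(BJ)/def2-SVP throughout. +12.9 kcal/mol: by so much this step's barrier moves from B3LYP-D3(BJ)/def2-SVP, 14.2 kcal/mol, to ωB97M-V/def2-TZVP, 27.1 kcal/mol. Over 63 steps of the class, computed alike, that change has a median of +12.1 kcal/mol; its middle eight tenths run from +7.2 kcal/mol to +13.2 kcal/mol: this step lies inside that span. In eight of ten or more of these steps the class's median, added to the barrier at B3LYP-D3(BJ)/def2-SVP, gave the barrier at ωB97M-V/def2-TZVP to within 4.9 kcal/mol: on a next step of the class computed alike allow for that much. On this step itself 14.2 kcal/mol with the median added gives 26.3 kcal/mol, 0.8 kcal/mol from the 27.1 kcal/mol at ωB97M-V/def2-TZVP: within that allowance; with nothing added the two barriers lie 12.9 kcal/mol apart; this step is one of the 63 steps counted.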